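`O(c1cc(cc(c1O)/C=N/c1c([c:9]ccn1)OC[CH:8]=[CH2:5])Br)CC`

Exam question: how far apart are C8 and C9 at the transition state of the step below, and how high is its barrier? The step as drawn is `O(c1cc(cc(c1O)/C=N/c1c([c:9]ccn1)OC[CH:8]=[CH2:5])Br)CC>>C(=N\c1ncc[c:9]2[C@H:8]([CH2:5])COc12)/c1cc(Br)cc(c1O)OCC`. The change drawn is a closure of a five-membered ring by an aryl radical on an allyl group.

Answer. In the reactant, C9 is a carbon of the pyridine ring and carries the unpaired electron. The ring carbon next to C9 bears an oxygen atom. From that oxygen a methylene group leads to C8, and C8 is double-bonded to the terminal carbon C5. C8 and C9 are therefore joined through three atoms, so a bond between them closes a ring. One bond forms, C8-C9, and no bond breaks. C5-C8 falls to a single bond, and in the product the unpaired electron sits on C5, a methylene end outside the new ring. The imine and the brominated ring with its ethoxy group sit on the other side of the pyridine ring and carry no reacting atom.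

What is the length of the double bond in the reactant? The calculation yields C5-C8 of length 1.32 Å at the reactant end of the path. How long are the two reacting bonds at the transition state? The computed structure shows C8-C9 of length 2.29 Å at the transition state, with C5-C8 measuring 1.35 Å in the transition state. The product then has C8-C9 measuring 1.52 Å at the product end of the path, with a C5-C8 separation of 1.48 Å at the end of the path.

What is the barrier, and where does the step finish in energy? A neural network potential named OrbMol v2 provided both geometries and energies. For the energies, barriers start from the path's first minimum, as gas-phase electronic energy. In the calculation this step has a barrier of 3.1 kcal/mol. Its energy balance is a -32.7 kcal/mol reaction energy between the path's two minima. The path began from a single starting conformer. The potential was fitted to ωB97M-V in def2-TZVPD.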